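Bonds to account for in `C/[CH:3]=[CH:7]/[CH:1]=[CH:8]/C.C1CC1[C:4](C1CC1)=[S:5]>>C[C@H:3]1[CH:7]=[CH:1][C@@H:8](C)[S:5][C:4]1(C1CC1)C1CC1`: C3-C4 and C8-S5 are new on the product side, and no bond between labelled atoms is gone outright. As drawn, from left to right, this step is a hetero-Diels-Alder reaction of a diene with a thiocarbonyl compound. On the left stands an open chain of six carbons with double bonds at C3-C7 and C1-C8, both drawn trans, and a single bond at C7-C1 between them. C3 and C8 are the two termini of the diene, and each carries one hydrogen and one methyl group. The thiocarbonyl partner has C4 double-bonded to S5, and C4 carries two cyclopropyl groups and no hydrogen. On the right there is one molecule, a six-membered ring of five carbons and one sulfur, with the ring atoms in the sequence C3, C7, C1, C8, S5, C4. C3-C7 and C1-C8 each drop to a single bond, C7-C1 rises to a double bond, and C4-S5 drops to a single bond. C3 and C8 are stereocentres in the product, each bound to a methyl group, a hydrogen and two ring atoms. C4 is bound to C3, S5 and both cyclopropyl groups. Both levels are run on one set of geometries, from B3LYP-D3(BJ)/def2-SVP; reaction energies are differences between the separate, relaxed molecules of the two sides; all energies are electronic energies in the gas phase. This step's reaction energy reads -24.3 kcal/mol at M06-2X/def2-TZVP and -27.5 kcal/mol at ωB97M-V/def2-TZVP; that is a shift of -3.2 kcal/mol. Within the class, over 160 counted steps, the same change of level shifts the reaction energy by -2.8 kcal/mol in the median, by -4.3 kcal/mol to -1.4 kcal/mol in eight of ten; among those counted, this step lies inside that span. For a further step in this class, the class's rule gives that step's reaction energy at ωB97M-V/def2-TZVP as the one at M06-2X/def2-TZVP less 2.8 kcal/mol, allowing 1.5 kcal/mol, as far as that span reaches from the median; the margin tells how well the one level can stand in for the other in this class, not how accurate either is; a margin of more than half the median (1.5 kcal/mol on 2.8 kcal/mol) leaves the sign of the shift settled in eight cases of ten and its size open between -4.3 kcal/mol and -1.4 kcal/mol: what carries over is which way, not how far. Worked on this step, -24.3 kcal/mol less 2.8 kcal/mol makes -27.1 kcal/mol, where ωB97M-V/def2-TZVP gives -27.5 kcal/mol, a gap of 0.4 kcal/mol, inside the margin; without the median shift the two values lie 3.2 kcal/mol apart.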